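`CO[C@@H:6]1[CH:1]=[C:9](c2ccoc2)[C:4]1=O`

I start with the one bond that has to break: C4-C6 in `CO[C@@H:6]1[CH:1]=[C:9](c2ccoc2)[C:4]1=O`. No pair of atoms that stands apart in the drawing gets joined. The molecule holds a four-membered ring. Going round it, I meet C4, the carbonyl carbon. Then comes C6, which carries the methoxy group and a hydrogen. Then C1, which carries a hydrogen. Then C9, which carries the furan ring, and back to C4. Once C4-C6 is gone, the ring is open and the chain has to be redrawn. C9-C1 drops to a single bond. C1-C6 rises to a double bond. C4-C9 rises to a double bond. C4 now carries two double bonds, one to its oxygen and one to C9.

The whole change as drawn is `CO[C@@H:6]1[CH:1]=[C:9](c2ccoc2)[C:4]1=O>>CO/[CH:6]=[CH:1]/[C:9](c1ccoc1)=[C:4]=O`.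

Where is the fork? The bonds are the same on both paths, so the difference lies in the name. The E-alkene path ends at `CO/[CH:6]=[CH:1]/[C:9](=[C:4]=O)c1ccoc1`. The Z-alkene path ends at `CO/[CH:6]=[CH:1]\[C:9](=[C:4]=O)c1ccoc1`. I read the two strings side by side. The atoms are joined alike. In the E-alkene, the methoxy group and C9 stand on opposite sides of C1-C6. In the Z-alkene, they stand on one side. Both paths leave from one reactant, and that gives me one zero for both.

Now the open questions. How long is C4-C6 at each transition state? Where on its path does each transition state stand? How high is each barrier?

I take the E-alkene path. Its saddle point shows a C4-C6 distance of 2.09 Å at the E-alkene transition state.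

I turn to the Z-alkene path. The optimised structure has a C4-C6 distance of 2.13 Å at the Z-alkene transition state.

Next I want the position of these two points, and I fix my terms for that: bond orders are Wiberg bond orders in the IAO basis and charges are IAO charges, at B3LYP-D3(BJ)/def2-SVP. As for where each saddle point stands, the transition state is central in both paths.

Now the heights, and I fix the convention for them: energies are given in electronic energy at ωB97M-V/def2-TZVP//B3LYP-D3(BJ)/def2-SVP in the gas phase and a barrier is counted from the reactant at its lowest located minimum, unless something else is named. I put the two saddle points next to each other: from the Z-alkene path to the E-alkene path the barrier in electronic energy above the reactant at its lowest located minimum at ωB97M-V/def2-TZVP//B3LYP-D3(BJ)/def2-SVP in the gas phase goes down by 11.2 kcal/mol, from 38.5 kcal/mol to 27.3 kcal/mol. On the verdict, the E-alkene path is favoured over the Z-alkene path, of the paths computed.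

Where do the two transition states differ? I go back to the breaking bond. C4-C6 at the Z-alkene transition state, 2.13 Å, is longer than that bond at the E-alkene transition state, 2.09 Å.

What about the two atoms of that bond, and the charge each one carries? The two paths are about the same in the charge on C4 and the charge on C6, all at the transition state.

Now the two ends of the paths, which I drew as differing at one double bond. How do the two products sit against the reactant? The reaction energy in electronic energy between the reactant and the product, each at its lowest located minimum at ωB97M-V/def2-TZVP//B3LYP-D3(BJ)/def2-SVP in the gas phase on the Z-alkene path, 0.4 kcal/mol, and that on the E-alkene path, 0.5 kcal/mol, are about the same.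

One question is left. Does the gap stay when the energies come from the method that made the geometries? The barrier in electronic energy above the reactant at its lowest located minimum at B3LYP-D3(BJ)/def2-SVP in the gas phase on the E-alkene path, 23.1 kcal/mol, is lower than that on the Z-alkene path, 33.6 kcal/mol.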